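How high is the barrier of this step, and which of its values should I quote?

Let us begin with the drawing: `[CH:6]#[N+:4][CH2-:5].FC(F)[C:7]1=[CH:1]CCC1>>FC(F)[C@@:7]12CCC[C@@H:1]1[CH:6]=[N:4][CH2:5]2`. C7 carries the difluoromethyl group and C1 carries one hydrogen. The alkene stands in a five-membered ring. On the other molecule, C6 carries one hydrogen and C5 is a methylene end, and both are bonded to N4. Two bonds form, C6-C1 and C5-C7, while C1-C7 drops to a single bond and C6-N4 drops from a triple to a double bond.

The step drawn here, read from left to right, is a 1,3-dipolar cycloaddition of a nitrile ylide to an alkene.

The forecaster reasoned that the ylide would lie close to the alkene in orbital energy. It reasoned that the difluoromethyl group on C7 would lower the alkene acceptor orbital and trim the barrier. The forecaster argued that building a quaternary carbon at C7 would cost distortion energy. It concluded that the barrier would stay low. The forecaster reasoned that two strong sigma bonds replacing the alkene pi bond and the weak dipole pi system would make the step strongly exothermic. It judged that the fused rings and the quaternary center would add only a mild penalty.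

Now for the energies: unless the sentence names something else, read every energy as electronic energy at ωB97M-V/def2-TZVP on geometries from B3LYP-D3(BJ)/def2-SVP in the gas phase and every barrier as measured from the separated molecules. The calculation gives a barrier of 6.1 kcal/mol in electronic energy above the separated molecules at ωB97M-V/def2-TZVP//B3LYP-D3(BJ)/def2-SVP in the gas phase. The blind forecast of 9.0 kcal/mol for the barrier in electronic energy above the separated molecules at ωB97M-V/def2-TZVP//B3LYP-D3(BJ)/def2-SVP in the gas phase proved 2.9 kcal/mol too high.

That value is only the bare electronic one, so let us walk through the other kinds of energy. Zero-point energy brings a barrier of 7.5 kcal/mol in electronic energy with zero-point energy above the separated molecules at ωB97M-V/def2-TZVP//B3LYP-D3(BJ)/def2-SVP in the gas phase. Enthalpy offers a barrier of 6.8 kcal/mol in enthalpy above the separated molecules at ωB97M-V/def2-TZVP//B3LYP-D3(BJ)/def2-SVP in the gas phase. Free energy comes next, with a barrier of 20.0 kcal/mol in free energy (harmonic, 1 atm) above the separated molecules at ωB97M-V/def2-TZVP//B3LYP-D3(BJ)/def2-SVP in the gas phase. Low modes after Grimme bring a barrier of 20.1 kcal/mol in free energy (low modes after Grimme, 1 atm) above the separated molecules at ωB97M-V/def2-TZVP//B3LYP-D3(BJ)/def2-SVP in the gas phase.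

A standard state is the pressure or concentration to which a free energy refers. Free energy on the other standard state shows a barrier of 18.1 kcal/mol in free energy (harmonic, 1 M) above the separated molecules at ωB97M-V/def2-TZVP//B3LYP-D3(BJ)/def2-SVP in the gas phase. Its low-mode version shows a barrier of 18.2 kcal/mol in free energy (low modes after Grimme, 1 M) above the separated molecules at ωB97M-V/def2-TZVP//B3LYP-D3(BJ)/def2-SVP in the gas phase.

So far every count began at the separated molecules. The two partners also meet in a complex at the reactant end of the path. From that minimum the calculation has a barrier of 10.9 kcal/mol in electronic energy above the complex of the two partners at ωB97M-V/def2-TZVP//B3LYP-D3(BJ)/def2-SVP in the gas phase. The same zero yields a barrier of 13.1 kcal/mol in free energy (low modes after Grimme, 1 atm) above the complex of the two partners at ωB97M-V/def2-TZVP//B3LYP-D3(BJ)/def2-SVP in the gas phase. The distance between the two zeros has its own figure. Counted from the complex of the two partners the barrier in electronic energy at B3LYP-D3(BJ)/def2-SVP in the gas phase is 6.8 kcal/mol higher than counted from the separated molecules. The depth of the complex is no sharp number here: in a double-zeta basis close partners borrow each other's basis functions, and that lowers both the complex and the transition state by a few kcal/mol against the separated molecules.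

Finally, let us see where the step leads. The path ends with a -73.9 kcal/mol reaction energy in electronic energy between the minima at the two ends of the path at ωB97M-V/def2-TZVP//B3LYP-D3(BJ)/def2-SVP in the gas phase. The geometry method has a -66.1 kcal/mol reaction energy in electronic energy between the minima at the two ends of the path at B3LYP-D3(BJ)/def2-SVP in the gas phase. The separate molecules show a -78.6 kcal/mol reaction energy in electronic energy between the separate, relaxed molecules of the two sides at ωB97M-V/def2-TZVP//B3LYP-D3(BJ)/def2-SVP in the gas phase. The blind forecast of -52.0 kcal/mol for the reaction energy in electronic energy between the separate, relaxed molecules of the two sides at ωB97M-V/def2-TZVP//B3LYP-D3(BJ)/def2-SVP in the gas phase proved 26.6 kcal/mol too high.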